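Let us begin at the board with what is drawn, and take our time over it. We have the azide `O=[N+]([O-])c1cccc([N:1]=[N+:3]=[N-:9])c1` and the alkyne `C[C:5]#[C:8]c1ccoc1`. N1 is the azide nitrogen that carries the aryl ring, and that ring bears a nitro group in the meta position. N3 is the central nitrogen. N9 is the terminal one, and it carries no group at all. On the alkyne, C5 carries a methyl group, and C8 carries a furan ring, bonded through one of its carbons.

The azide can meet this alkyne in two ways, and we write both down. Path 1 is drawn as `O=[N+]([O-])c1cccc([N:1]=[N+:3]=[N-:9])c1.C[C:5]#[C:8]c1ccoc1>>C[c:5]1[n:1](-c2cccc([N+](=O)[O-])c2)[n:3][n:9][c:8]1-c1ccoc1`. Here N1-C5 forms and N9-C8 forms, and the aryl ring ends up on the nitrogen beside the methyl-bearing carbon. Path 2 is drawn as `O=[N+]([O-])c1cccc([N:1]=[N+:3]=[N-:9])c1.C[C:5]#[C:8]c1ccoc1>>C[c:5]1[n:9][n:3][n:1](-c2cccc([N+](=O)[O-])c2)[c:8]1-c1ccoc1`. Here N1-C8 forms and N9-C5 forms, and the aryl-bearing nitrogen now stands beside the furan-bearing carbon. Each product holds a ring of five atoms, three nitrogens in a row and two carbons. The atoms on offer are the same on both paths, and what differs is the pairing.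

What would one expect from these structures alone? The forecaster reasoned that the furan ring would make the alkyne the partner that supplies the filled orbital. It reasoned that the nitro-bearing azide would supply the empty one. It expected the largest coefficient of the filled orbital to lie on C5, the carbon remote from the furan ring. It mistakenly expected the larger lobe of the empty orbital to lie on N1, though in an azide that lobe lies on the terminal nitrogen, N9. On that premise the forecaster judged that N1 with C5 and N9 with C8 would be the better-matched contact. On path 2 the aryl ring on N1 would have to sit beside the furan ring on C8, and the forecaster thought that the two rings would be forced out of coplanarity. The forecaster argued that this effect would add to the supposed electronic bias. The forecaster expected that path 1 would have the lower barrier, and it guessed a figure for the gap.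

Unless something else is named, an energy here is an electronic energy at ωB97M-V/def2-TZVP on geometries from B3LYP-D3(BJ)/def2-SVP in the gas phase and a barrier is counted from the separated molecules. The blind forecast that path 1 would have the lower barrier does not hold: the barrier in electronic energy above the separated molecules at ωB97M-V/def2-TZVP//B3LYP-D3(BJ)/def2-SVP in the gas phase on path 1, 20.9 kcal/mol, is higher than that on path 2, 18.4 kcal/mol. On the width of the gap, the blind forecast of 1.5 kcal/mol for the gap by which path 1 would lie below the other, both barriers taken in electronic energy above the separated molecules at ωB97M-V/def2-TZVP//B3LYP-D3(BJ)/def2-SVP in the gas phase, came out 4.0 kcal/mol too large.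

Now we walk each path up to its saddle point. In both transition states the reacting atoms form a ring of five atoms. By bond order is meant the Wiberg bond order in the IAO basis, at B3LYP-D3(BJ)/def2-SVP. We take path 1 and ask about its two forming bonds. N1-C5 has made 19% of its change in bond order at the transition state of path 1, and N9-C8 has made 25% of its change in bond order. Then we put the same question to path 2, with the pairing swapped. N1-C8 has made 17% of its change in bond order at the transition state of path 2, and N9-C5 has made 26% of its change in bond order.

With both saddle points on the board, we can give the verdict on the two paths. Path 2 is favoured over path 1, of the paths computed, and the barrier in electronic energy above the separated molecules at ωB97M-V/def2-TZVP//B3LYP-D3(BJ)/def2-SVP in the gas phase of path 1 lies 2.5 kcal/mol above that of path 2.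

What sets the two transition states apart? We go one question at a time. How far have the forming bonds come, taken as a pair? The mean share of their change in bond order that the two forming bonds have made at the transition state of path 2, 22%, and that at the transition state of path 1, 22%, are about the same. Where do the saddle points stand along their paths? The transition state is early in both paths. How evenly do the two new bonds share the work at each saddle point? The synchronicity at the transition state of path 2, 0.78, is smaller than that at the transition state of path 1, 0.86.

And the two products, once the rings are closed? The reaction energy in electronic energy between the separate, relaxed molecules of the two sides at ωB97M-V/def2-TZVP//B3LYP-D3(BJ)/def2-SVP in the gas phase on path 2, -70.4 kcal/mol, and that on path 1, -70.4 kcal/mol, are about the same.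

Last on the board goes a second pair of barriers: the barrier in electronic energy above the separated molecules at B3LYP-D3(BJ)/def2-SVP in the gas phase on path 1, 14.8 kcal/mol, is higher than that on path 2, 11.8 kcal/mol.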